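Let us start with what the drawing itself tells you. The reaction is `N/[N:3]=[NH+:2]/[CH2-:5].C=[CH2:1]>>C=[CH:1][N:3](N)[NH:2][CH3:5]`. The first partner, `N/[N:3]=[NH+:2]/[CH2-:5]`, is a chain of three reacting atoms: the methylene carbon C5 with a formal negative charge, the protonated nitrogen N2 with a formal positive charge, and the nitrogen N3, which is drawn with a double bond to N2. What sits on N3? An amino group, and it stays there right through to the product. The second partner is plain ethene, `C=[CH2:1]`. Its carbon C1 carries the hydrogen H1 and is joined by the double bond to the other methylene end, which keeps that double bond in the product `C=[CH:1][N:3](N)[NH:2][CH3:5]`.

Now list the changes. C5-H1 forms, which turns the methylene end into a methyl group. N3-C1 forms, which hangs a vinyl group on N3. C1-H1 breaks. In the drawing, N3-N2 drops to a single bond. So ethene does not add across its double bond here; it hands over a hydrogen at one end of the chain and takes a nitrogen at the other. Count the atoms involved: C5, N2, N3, C1 and H1, a ring of five at the transition state.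

What is open? How high is the climb? Where on the path does the top lie? And how do the three bonds stand there and at the product end?

Two conventions before any number. On energies, barriers are counted from the complex of the two partners; unless something else is named they are given in electronic energy, in the gas phase, at B3LYP-D3(BJ)/def2-SVP. On bonding, by bond order is meant the Wiberg bond order in the IAO basis.

How many stages does the path have? In the calculation, along the path the bonds change in one stage. Where is the top? The path shows that the transition state comes at 56% of the stretch of the path in which the bonds change, and judged by how far the bond changes have come, the transition state is central.

Go to that point and look at H1 between its two carbons, and at the gap between N3 and C1. There, 56% into the stretch of the path in which the bonds change, the electronic energy at B3LYP-D3(BJ)/def2-SVP in the gas phase stands at 36.2 kcal/mol above the complex of the two partners; C5-H1 is 1.51 Å long (bond order 0.38), N3-C1 is 1.94 Å long (0.50), C1-H1 is 1.29 Å long (0.57).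

You can also ask where each bond passes its midpoint. For the nitrogen-carbon link, N3-C1 is half changed at 56% of the stretch of the path in which the bonds change. For the hydrogen, C1-H1 is half changed at 58% of that stretch, and C5-H1 is half changed at 59% of that stretch.

How high is the climb, then? The path's own level yields a barrier of 36.2 kcal/mol in electronic energy above the complex of the two partners at B3LYP-D3(BJ)/def2-SVP in the gas phase. A single-point energy on the same geometry comes out as a barrier of 40.9 kcal/mol in electronic energy above the complex of the two partners at ωB97M-V/def2-TZVP//B3LYP-D3(BJ)/def2-SVP in the gas phase.

Now walk on toward the product end. Look again at the same three distances: is H1 settled on C5, what remains between it and C1, and where does the contact between N3 and C1 stand? Close to the end of the stretch, 98% into the stretch of the path in which the bonds change, the electronic energy at B3LYP-D3(BJ)/def2-SVP in the gas phase stands at 3.3 kcal/mol below the complex of the two partners; C5-H1 is 1.10 Å long (bond order 0.92), N3-C1 is 1.63 Å long (0.92), C1-H1 is 2.09 Å long (0.03).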